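`N#C[C:4]1=[C:3](c2ccccc2F)[C@H:2]2O[C@@H:8]1[CH:1]=[CH:6]2>>N#C[c:4]1[c:3](-c2ccccc2F)[cH:2]o[cH:8]1.[CH:6]#[CH:1]`

`N#C[C:4]1=[C:3](C2OCCO2)[C@@H:2]2O[C@H:8]1[CH:1]=[CH:6]2>>N#C[c:4]1[c:3](C2OCCO2)[cH:2]o[cH:8]1.[CH:6]#[CH:1]`

The two reactions shown share their class: either one, taken from left to right as drawn, is a retro-Diels-Alder loss of an alkyne from a 7-oxanorbornadiene to a furan.

What stays the same in both reactions is the frame. The left-hand side of the 2-fluorophenyl member and that of the 1,3-dioxolan-2-yl member each hold one bicyclic molecule, in which an oxygen bridge spans the carbons C2 and C8. A double bond joins C3 and C4, C4 carries the cyano group, and a second double bond joins C1 and C6. Each right-hand side holds two molecules: a furan built from C2, C3, C4, C8 and the bridging oxygen, and ethyne, built from C1 and C6.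

The bonds C2-C6 and C8-C1 are gone on the right-hand side. No pair of atoms is newly joined. C2-C3 rises to a double bond, C4-C8 rises to a double bond, C3-C4 drops to a single bond, and C1-C6 becomes a triple bond.

The one group changed from one member to the other stands on C3. In the 2-fluorophenyl member, C3 is bonded to a benzene ring bearing fluorine beside its point of attachment. In the 1,3-dioxolan-2-yl member, C3 is bonded to the carbon lying between the two oxygens of a dioxolane ring. On the left-hand side the group therefore sits on an atom whose bonds change, next to C2, one end of the C2-C6 bond. On the right-hand side it stands on C3 of the furan, between C2 and C4.

Only the medium changes; the reaction energies stay electronic and at B3LYP-D3(BJ)/def2-SVP; structures are not part of the comparison: reactants and products are the gas-phase ones in both media; for both members the reaction energy is taken between the separate, relaxed molecules of the two sides, right-hand side less left-hand side; a difference of 1.0 kcal/mol or less is too close to call; above that, the lower reaction energy is the more negative or less positive one.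

Taken in the gas phase, the reaction energy is 19.4 kcal/mol in the 2-fluorophenyl member's case and 17.1 kcal/mol in the 1,3-dioxolan-2-yl member's: the 1,3-dioxolan-2-yl member is lower in reaction energy by 2.3 kcal/mol.

In a conductor-like polarizable continuum model of acetonitrile the reaction energy of the 2-fluorophenyl member is 18.2 kcal/mol and that of the 1,3-dioxolan-2-yl member 15.5 kcal/mol; the 1,3-dioxolan-2-yl member's reaction energy is the lower of the two, by 2.7 kcal/mol.

The 1,3-dioxolan-2-yl member's reaction energy less the 2-fluorophenyl member's equals the energy of an exchange on paper, in which the 1,3-dioxolan-2-yl member's reaction runs forwards and the 2-fluorophenyl member's backwards.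

On going from the gas phase to the conductor-like model of acetonitrile the reaction energy of the 2-fluorophenyl member shifts by -1.2 kcal/mol, the one of the 1,3-dioxolan-2-yl member by -1.6 kcal/mol; the difference between the two changes by 0.4 kcal/mol, from -2.3 kcal/mol to -2.7 kcal/mol.

Within the class (202 counted pairs from 157 reactions), by size, reaction energies shift by 1.0 kcal/mol in the median and differences change by 0.4 kcal/mol; eight in ten differences change by no more than 0.8 kcal/mol; a lower member is named in the gas phase in 108 pairs; in the conductor-like model of acetonitrile that member stays lower in 99, gives way in none, and the call is too close in 9; this pair was itself counted.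

Given a further pair from this class, carry the difference in the gas phase over unchanged; eight times out of ten the difference in the conductor-like model of acetonitrile lies within 0.8 kcal/mol of that; of the 108 ranked pairs the ranking survives in 99; the 0.4 kcal/mol of a difference compares with 1.0 kcal/mol for a reaction energy on its own: at least double; the 0.8 kcal/mol reflects how the differences scatter, not how accurate the continuum model is.

Carried over unchanged, this pair's difference would be off by 0.4 kcal/mol, within the 0.8 kcal/mol allowed; and the 1,3-dioxolan-2-yl member keeps the lower reaction energy from the gas phase to the conductor-like model of acetonitrile.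

How often such an estimate holds was counted on some computed cases of the class; for further cases it may hold less often.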